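What can the drawing itself settle? The step to read is `COc1ccccc1[N:4]=[C:5]=[N:9]C.[O:10]=[CH:7][OH:6]>>COc1ccccc1[NH:4]/[C:5](=[N:9]/C)[O:10][CH:7]=[O:6]`. On the left, C5 is the middle carbon of the carbodiimide, double-bonded to N4 and to N9. N4 carries a benzene ring with a methoxy group on the ring carbon next to the point of attachment, and N9 carries a methyl group. In the acid, H6 sits on O6, O10 is double-bonded to C7, and C7 carries one hydrogen of its own.

What has to change? N4-H6 forms, C5-O10 forms and O6-H6 breaks. On the way to the drawn product, N4-C5 drops to a single bond, O10-C7 drops to a single bond and C7-O6 rises to a double bond. The step drawn here, read from left to right, is an addition of a carboxylic acid to a carbodiimide over a ring of six, giving the O-acylisourea.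

Where do the geometries come from? The saddle point and the minima on both sides were optimised at B3LYP-D3(BJ)/def2-SVP, and every other level named below is a single point on those geometries. The level is B3LYP-D3(BJ)/def2-SVP in the gas phase, the energies are given in electronic energy and a barrier is counted from the separated molecules, unless something else is named.

Three questions remain open. How high is the barrier at the geometry's own level? What do the other levels give for this same saddle point? How far does each of those numbers stand from the first?

The starting figure is a 2.3 kcal/mol barrier at B3LYP-D3(BJ)/def2-SVP in the gas phase, in electronic energy, above the separated molecules. A sceptic asks for the next level, and the calculation brings a 9.1 kcal/mol barrier at M06-2X/def2-TZVP//B3LYP-D3(BJ)/def2-SVP in the gas phase, in electronic energy, above the separated molecules. Beside it stands an 8.1 kcal/mol barrier at ωB97M-V/def2-TZVP//B3LYP-D3(BJ)/def2-SVP in the gas phase, in electronic energy, above the separated molecules. The remaining single point yields a 5.0 kcal/mol barrier at ωB97X-D/def2-SVP//B3LYP-D3(BJ)/def2-SVP in the gas phase, in electronic energy, above the separated molecules.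

And what of the energy of the whole step, product against reactants? The geometry's own level returns a -19.2 kcal/mol reaction energy at B3LYP-D3(BJ)/def2-SVP in the gas phase, in electronic energy, between the separate, relaxed molecules of the two sides. Next comes a -15.0 kcal/mol reaction energy at M06-2X/def2-TZVP//B3LYP-D3(BJ)/def2-SVP in the gas phase, in electronic energy, between the separate, relaxed molecules of the two sides. Then there is a -15.6 kcal/mol reaction energy at ωB97M-V/def2-TZVP//B3LYP-D3(BJ)/def2-SVP in the gas phase, in electronic energy, between the separate, relaxed molecules of the two sides. The last entry is a -20.7 kcal/mol reaction energy at ωB97X-D/def2-SVP//B3LYP-D3(BJ)/def2-SVP in the gas phase, in electronic energy, between the separate, relaxed molecules of the two sides.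

How far, level by level, does each barrier stand from the starting figure? With B3LYP-D3(BJ)/def2-SVP as the reference, M06-2X/def2-TZVP//B3LYP-D3(BJ)/def2-SVP gives a barrier, counted from the separated molecules, that is 6.8 kcal/mol higher, in electronic energy in the gas phase. Taking the next single point, with B3LYP-D3(BJ)/def2-SVP as the reference, ωB97M-V/def2-TZVP//B3LYP-D3(BJ)/def2-SVP gives a barrier, counted from the separated molecules, that is 5.8 kcal/mol higher, in electronic energy in the gas phase. For the remaining one, with B3LYP-D3(BJ)/def2-SVP as the reference, ωB97X-D/def2-SVP//B3LYP-D3(BJ)/def2-SVP gives a barrier, counted from the separated molecules, that is 2.7 kcal/mol higher, in electronic energy in the gas phase.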